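How high a barrier stands between the trifluoromethyl radical and the methylene end of this substrate?

The step as drawn is `COCCCCn1c(=O)cc(Nc2ccc(C)c([C:9](C)=[CH2:1])c2)[nH]c1=O.F[C:2](F)F>>COCCCCn1c(=O)cc(Nc2ccc(C)c([C:9](C)[CH2:1][C:2](F)(F)F)c2)[nH]c1=O`. As drawn, the step is an attack of a carbon radical on the unsubstituted end of a vinyl arene.

Which bonds change? C1, the methylene carbon, and C2, the carbon of the trifluoromethyl radical, join: C1-C2 forms. C1-C9 falls to a single bond.

What sits on the reacting atoms? C1 carries two hydrogens. C2 carries three fluorines. C9 carries a methyl group and an aromatic ring, and that ring has a second methyl group on the neighbouring ring carbon. An amino nitrogen links the aromatic ring to a second, six-membered ring with two carbonyl groups and a methoxybutyl chain. In the product C9 is the radical carbon.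

How long is the new bond at the saddle point? The computation gives C1-C2 measuring 2.44 Å in the transition structure, against C1-C2 measuring 1.52 Å in the path's last minimum.

And what of the bond between C1 and C9? The three structures show C1-C9 of length 1.33 Å at the start of the path, C1-C9 measuring 1.34 Å in the transition state and C1-C9 measuring 1.50 Å in the path's last minimum.

How much energy does this step need? Energies are gas-phase free energy (low modes after Grimme, at 298 K and 1 atm), measured from the complex of both partners. A neural network potential named OrbMol v2 produced energies and structures. In the calculation, the partners face a 1.7 kcal/mol barrier. The start is one located arrangement of the partners, in one conformer, which need not be the lowest.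

Where does the step finish? The computed step closes with a -36.3 kcal/mol reaction energy from start to end of the path. The potential imitates ωB97M-V/def2-TZVPD.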